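The forecaster could see the two drawn structures, the list of bonds that change, and the level and medium of the calculation; it could see no geometry of the saddle point and no energy. The reaction is `C[CH:4](/[C:3](N)=[N:2]/N)[CH2:7]O>>C/[CH:4]=[C:3](/N)[N:2](N)[CH2:7]O`. In the reactant `C[CH:4]([CH2:7]O)/[C:3](N)=[N:2]/N` the hydroxymethyl carbon C7 is bonded to C4, and C3 is drawn with a double bond to N2. In the product `C/[CH:4]=[C:3](/N)[N:2](N)[CH2:7]O` C7 is bonded to N2, and the double bond is drawn between C4 and C3. Between these two pictures C7-N2 forms and C4-C7 breaks. The bond C4-C3 rises to a double bond, and C3-N2 drops to a single bond. The four reacting atoms C7, C4, C3 and N2 make up a four-membered ring at the transition state.

From the structures alone, the forecaster reasoned that a tetrahedral carbon shifting between the two ends of a three-atom backbone should be intrinsically difficult. It reasoned that the migrating carbon could not keep good overlap with both termini at once, and that a barrier above that of an ordinary pericyclic step should result. The forecaster thought the nitrogen substituents on the backbone and the hydroxyl group on the migrating carbon would soften this penalty, but it expected them not to remove it. For the geometry, the forecaster pictured both partial bonds as long, with the migrating carbon expected to stand roughly equidistant from the two termini. The forecaster judged that bond breaking and bond making would be about equally advanced, so it expected a central transition state.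

What the calculation gives can be set beside this, beginning with the geometry. The saddle point shows 2.15 Å for C7-N2 and 2.49 Å for C4-C7 at the transition state. A word on definitions is needed for what comes next: bond orders are Wiberg bond orders in the IAO basis and charges are IAO charges, at B3LYP-D3(BJ)/def2-SVP on the data set's geometries. For the two partial bonds to the migrating carbon the analysis gives a bond order of 0.38 for C7-N2 at the transition state and a bond order of 0.33 for C4-C7. The backbone shows a bond order of 1.27 for C4-C3 and a bond order of 1.42 for C3-N2. On how far each of the bonds to C7 has changed: C7-N2 has made 37% of its change in bond order, and C4-C7 has made 67% of its change in bond order. At the transition state, C4-C7 is further along than C7-N2. Bond breaking and bond making are thus less evenly advanced than the forecaster expected. On average the two forming and breaking bonds stand at 52% of their change in bond order at the transition state, and the calculation gives a synchronicity of 0.72 at the transition state. The charges at the three atoms of interest are C7 with a charge of 0.02 e at the transition state, C4 with a charge of -0.32 e and N2 with a charge of -0.29 e.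

For the energies a convention applies: the level is B3LYP-D3/TZVP in the gas phase and the energies are given in electronic energy, unless something else is named; a barrier is counted from the reactant as the data set optimised it on its own. The saddle point and the energies, at B3LYP-D3/TZVP, come from the RGD1 data set, which assigned the saddle point to this reaction with a trained classifier and reports no path followed from it at a DFT level; ours, on the data set's geometries, are the bond orders and charges, at B3LYP-D3(BJ)/def2-SVP. What is shown about the tie between this saddle point and the two sides is what that statement says. For the forward direction the calculation gives a barrier of 88.1 kcal/mol in electronic energy at B3LYP-D3/TZVP in the gas phase (above the reactant as the data set optimised it on its own). Between the two sides it gives a 22.8 kcal/mol reaction energy in electronic energy at B3LYP-D3/TZVP in the gas phase (between the molecules of the two sides, each as the data set optimised it on its own). For the way back it gives a reverse barrier of 65.3 kcal/mol in electronic energy at B3LYP-D3/TZVP in the gas phase (above the product as the data set optimised it on its own).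

The verdicts can now be taken item by item. On the forming bond: the blind forecast of 2.02 Å for C7-N2 at the transition state was 0.13 Å too short, which counts as a hit. On the breaking bond: the forecast of 2.10 Å for C4-C7 was 0.39 Å too short. On the position of the saddle point: the blind forecast that the transition state would be central holds: the saddle point is central. On the height of the barrier: the blind forecast of 62.0 kcal/mol for the barrier in electronic energy at B3LYP-D3/TZVP in the gas phase (above the reactant as the data set optimised it on its own) was 26.1 kcal/mol too low.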